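Study notes on one step, starting from the drawing: `COC(=O)[C:5](S(C)(=O)=O)=[N+:6]=[N-:3].FC(F)[C:9]#[CH:4]>>COC(=O)[C@@:5]1(S(C)(=O)=O)[N:6]=[N:3][CH:4]=[C:9]1C(F)F`.

The forecaster thought first of C5. Its ester and its methylsulfonyl group should heavily damp the nucleophilic character of a diazo carbon, leaving an electron-poor partner.

The step drawn here, read from left to right, is a 1,3-dipolar cycloaddition of a diazo compound to an alkyne. Partner A is `COC(=O)[C:5](=[N+:6]=[N-:3])S(C)(=O)=O`, which bears N3, C5 and N6, and partner B is `[CH:4]#[C:9]C(F)F`, which bears C4 and C9.

Reading the drawing: C5 carries the ester and the methylsulfonyl group, C9 carries the difluoromethyl group, and C4 carries a hydrogen. Two new bonds form, C5-C9 and N3-C4, and the product ring holds five atoms: C5, N6, N3, C4 and C9. C5-N6 drops to a single bond. In the product, N6 and N3 are joined by a double bond, C4 and C9 by another, and C5 has four single bonds.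

The forecaster reasoned that the difluoromethyl group would pull electron density from the alkyne as well. Two electron-poor partners should make a poor orbital match, and the barrier should then stand clearly above that of a simple diazo compound on an unactivated alkyne. The forecaster judged that the comfortable ring at the transition state and the open alkyne would work the other way. The forecaster concluded with a figure for the barrier above the complex.

On geometry, the forecaster reasoned that the diazo carbon would still pair with C9 better than N3 would pair with C4, and that N3 would have to swing in more. C5-C9 should therefore be clearly the shorter of the two forming bonds, and the forecaster guessed a length for each. A strongly exothermic step should pull the transition state to the early side, but the expected barrier should keep it from being very early. The forecaster concluded that the transition state would be central.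

Now the calculation, beginning with the energies. For all of them, barriers are counted from the complex of the two partners; unless something else is named they are given in electronic energy, in the gas phase, at B3LYP-D3(BJ)/def2-TZVP//B3LYP-D3(BJ)/def2-SVP.

The barrier in electronic energy above the complex of the two partners in the gas phase, always with the saddle point and the minima on both sides as optimised at B3LYP-D3(BJ)/def2-SVP, comes to 22.4 kcal/mol at B3LYP-D3(BJ)/def2-SVP, 24.5 kcal/mol at M06-2X/6-31G(d), 25.6 kcal/mol at ωB97M-V/def2-TZVP, 25.9 kcal/mol at ωB97X-D/6-311+G(d,p) and 24.0 kcal/mol at B3LYP-D3(BJ)/def2-TZVP. The blind forecast of 24.0 kcal/mol for the barrier in electronic energy above the complex of the two partners at B3LYP-D3(BJ)/def2-TZVP//B3LYP-D3(BJ)/def2-SVP in the gas phase was exactly right, which counts as a hit.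

The end of the path comes next, with a reaction energy in electronic energy between the minima at the two ends of the path at B3LYP-D3(BJ)/def2-TZVP//B3LYP-D3(BJ)/def2-SVP in the gas phase that comes to -35.5 kcal/mol. Between the two ends, the path has a single stage.

What does the climb cost each molecule? The electronic distortion energy of partner A at B3LYP-D3(BJ)/def2-SVP in the gas phase, 22.8 kcal/mol, is larger than that of partner B, 11.1 kcal/mol. Against those two costs stands an electronic interaction energy of -24.2 kcal/mol between the two distorted partners at the transition state at B3LYP-D3(BJ)/def2-SVP in the gas phase. On the orbital side, the gap from the HOMO of partner B to the LUMO of partner A at B3LYP-D3(BJ)/def2-SVP, 5.7 eV, is smaller than the gap from the HOMO of partner A to the LUMO of partner B at B3LYP-D3(BJ)/def2-SVP, 7.4 eV.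

On to the two new ring bonds at the saddle point, carbon-carbon to begin with. The optimised structure has a C5-C9 distance of 2.27 Å at the transition state. The forecast of 2.25 Å for C5-C9 was 0.02 Å too short, which counts as a hit.

Then the bond from nitrogen to carbon, where the optimised structure has an N3-C4 distance of 2.15 Å. The forecast of 2.50 Å for N3-C4 was 0.35 Å too long. The guess that C5-C9 would be clearly the shorter forming bond does not hold: N3-C4 is the shorter.

In the finished ring the path ends with a C5-C9 distance of 1.49 Å at the product end of the path and an N3-C4 distance of 1.42 Å.

How far have the bonds come at the saddle point? For this question, the charges are IAO charges and the bond orders are of Wiberg's kind, in the IAO basis, at B3LYP-D3(BJ)/def2-SVP. The bond order of C5-C9 at the transition state, 0.29, and that of N3-C4, 0.33, are about the same. The three remaining bonds show a bond order of 1.24 for C5-N6 at the transition state, a bond order of 2.51 for C9-C4 and a bond order of 2.28 for N6-N3. The structure carries a synchronicity of 0.99 at the transition state. At the transition state, N3-C4 and C5-C9 are about equally far along. On average the two forming bonds stand at 29% of their change in bond order at the transition state.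

The blind forecast that the transition state would be central does not hold: this is an early transition state. B3LYP-D3(BJ)/def2-TZVP puts this step's reaction energy too high: on the same geometries ωB97M-V/def2-TZVP gives -42.5 kcal/mol.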